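Seen cold, with only the drawing to go on: `N#CC[C:8]1=[CH:6][C@H:5](c2ccccc2)[O:2][C:3](=O)[CH2:7]1>>N#CC[C:8](/[CH:6]=[CH:5]\c1ccccc1)=[CH2:7].O=[C:3]=[O:2]`.

The forecaster thought of a ring opening in a single event, with two sigma bonds stretching side by side and no intermediate along the way.

The step drawn here, read from left to right, is a retro-hetero-Diels-Alder loss of carbon dioxide from a 3,6-dihydro-2-pyranone to a diene.

Reading the drawing atom by atom, the ring has six members: C8, C6, C5, O2, C3 and C7. C5 bears the phenyl group, C3 is the ester carbon, C7 is a methylene, and C8 carries the cyanomethyl group. C5-O2 breaks and C7-C3 breaks. C7-C8 rises to a double bond, C6-C5 rises to a double bond, and C8-C6 drops to a single bond. The chain C7, C8, C6, C5 ends up as the diene. O2-C3 rises to a double bond in the carbon dioxide.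

The two breaking bonds looked unequal to the forecaster. The forecaster reasoned that the phenyl ring would spread the positive charge developing at C5. It reasoned that the oxygen end would hold negative charge like a carboxylate. C5-O2 should then be the bond further broken at the saddle point. The forecaster thought C7-C3 should lag because C7 would have no substituent to help it. From this it inferred a stretched length for each of the two bonds.

The forecaster argued that two sigma bonds would have to weaken together against strong ring bonds. It assumed that benzylic stabilization and new conjugation would lower the cost somewhat. From there it judged the height of the barrier. It pictured both bonds elongated at the saddle point, while the diene and carbon dioxide would still be unfinished. It concluded that the transition state would be central.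

Now to the energies. Unless something else is named, an energy here is an electronic energy at B3LYP-D3(BJ)/def2-TZVP on geometries from B3LYP-D3(BJ)/def2-SVP in the gas phase, and a barrier is counted from the minimum at the reactant end of the path. The climb comes out as a barrier of 34.2 kcal/mol in electronic energy above the minimum at the reactant end of the path at B3LYP-D3(BJ)/def2-TZVP//B3LYP-D3(BJ)/def2-SVP in the gas phase. The blind forecast of 35.0 kcal/mol for the barrier in electronic energy above the minimum at the reactant end of the path at B3LYP-D3(BJ)/def2-TZVP//B3LYP-D3(BJ)/def2-SVP in the gas phase was 0.8 kcal/mol too high, which counts as a hit. The step as a whole comes to a reaction energy of -5.5 kcal/mol in electronic energy between the minima at the two ends of the path at B3LYP-D3(BJ)/def2-TZVP//B3LYP-D3(BJ)/def2-SVP in the gas phase.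

Next the geometry, bond by bond. The carbon-carbon bond starts from a C7-C3 distance of 1.52 Å at the reactant end of the path, and the saddle point has a C7-C3 distance of 1.78 Å at the transition state. The forecast of 2.25 Å for C7-C3 was 0.47 Å too long. For the carbon-oxygen bond, the optimised structures give a C5-O2 distance of 1.44 Å at the reactant end of the path and a C5-O2 distance of 2.31 Å at the transition state. The forecast of 2.10 Å for C5-O2 was 0.21 Å too short.

Now the electrons. The charges are IAO charges and the bond orders are of Wiberg's kind, in the IAO basis, at B3LYP-D3(BJ)/def2-SVP. The saddle point has C7-C3 with a bond order of 0.61 at the transition state and C5-O2 with a bond order of 0.20. C5-O2 is further along than C7-C3 at the transition state. The rest of the ring has C7-C8 with a bond order of 1.26 at the transition state, C6-C5 with a bond order of 1.42 and O2-C3 with a bond order of 1.54. The old ring double bond shows C8-C6 with a bond order of 1.43. On the ring oxygen, the charges run from O2 with a charge of -0.34 e at the reactant end of the path to O2 with a charge of -0.46 e at the transition state. At the phenyl-bearing carbon they run from C5 with a charge of 0.08 e at the reactant end of the path to C5 with a charge of 0.04 e at the transition state.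

How far has each breaking bond come? C7-C3 has covered 37% of the way to its product bond order, and C5-O2 has covered 78% of the way to its product bond order. The two breaking bonds have made 57% of their change in bond order on average. The path runs in one stage. The blind forecast that the transition state would be central holds: the saddle point is central. On the same geometries the more reliable ωB97M-V/def2-TZVP gives this step a barrier of 45.4 kcal/mol and a reaction energy of +1.2 kcal/mol.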